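In `c1c(F)ccc(c1)/[N:2]=[CH:8]\[C@@H](NC(C)=O)CC(O)=O.O=[C:5]([C@H]1[N:11]([C:3]2=[CH:6]COCC2)CCC1)[OH:9]>>C1C/[N+:11]([C@@H](C1)[C:5]([O-:9])=O)=[C:3]1/[C@@H:6]([C@@H:8]([C@H](CC(=O)O)NC(C)=O)[NH:2]c2ccc(cc2)F)COCC1` two bonds have to be made, C8-C6 and N2-H9, and one has to be broken, H9-O9. What happens here is an addition of a proline enamine to an imine. In the reactants C8 is doubly bonded to N2 in the substrate, C6 is doubly bonded to C3 in the pyranone proline enamine, and H9 sits on O9 of the carboxylic acid group. In the product C8-N2 turns into a single bond, C3-C6 falls to a single bond, and N11-C3 rises to a double bond. N11 carries a positive formal charge there, O9 a negative one, and the former H9 sits on N2. How high is the saddle point between these two sides? Does that height change with the kind of energy, and with the zero of the count?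

For what follows, the scale is gas-phase electronic energy, from the isolated molecules, unless noted. The structures and energies were obtained with a neural network potential named OrbMol v2. The calculation assigns this saddle point a 2.9 kcal/mol barrier in electronic energy above the separate molecules. The path was followed from a single starting conformer.

The next kind of energy is free energy. Low modes enter it after Grimme: the entropy of each vibration is placed between that of a harmonic oscillator and that of a free rotor, the softer the vibration the closer to the rotor, while zero-point energy and enthalpy stay harmonic. Free energy gives the same saddle point a 21.0 kcal/mol barrier in free energy (Grimme's treatment of low modes, 1 atm and 298 K) above the separate molecules. The barrier measured from the separated molecules grows by 18.1 kcal/mol as free energy is used instead of electronic energy.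

From where is the barrier counted? The numbers so far belong to the molecules apart. The second zero lies with the two partners in contact. That zero gives the step a 17.7 kcal/mol barrier in electronic energy above the complex of both partners. Counting from the two partners' complex instead of the separated molecules adds 14.8 kcal/mol to the electronic barrier. In free energy the same zero gives an 18.8 kcal/mol barrier in free energy above the complex of the two partners.

There remains the product side. This step has a -8.3 kcal/mol reaction energy in electronic energy from start to end of the path (the zero here is the complex, not the separated molecules). The potential was built to copy ωB97M-V in def2-TZVPD. The energy of the saddle point was lowered by three tenths of a kcal/mol, a correction fitted to DFT on like steps. Electronic energies include no zero-point energy, while a hydrogen moves in this step. A hydrogen bond that is not drawn joins a hydroxyl hydrogen of the substrate to O9 at the end.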